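Start with what sits on the reacting atoms in `CC(=O)[CH:7]=[N+:9]=[N-:3].CCC[C:2]#[N:5]>>CCC[C:2]1=[N:5][N:3]=[N:9][C@H:7]1C(C)=O`. On the left you have a ketone: its carbonyl carbon is attached to C7, and C7 also bears one hydrogen. From C7 runs a chain of three atoms: C7 is double-bonded to N9, and N9 is double-bonded to the end atom N3. The formal charges are plus on N9 and minus on N3. On the right you have a nitrile: C2 carries an unbranched propyl group and a triple bond to N5, and N5 carries nothing else. The step drawn here, read from left to right, is a 1,3-dipolar cycloaddition of a diazo compound to a nitrile.

Which atoms meet? The two ends of the diazo chain, C7 and N3, meet the two ends of the nitrile triple bond. C7 joins C2, so the new bond C7-C2 forms. N3 joins N5, so the new bond N3-N5 forms. That makes two bonds that form, and no bond breaks. What gives way, then? C7-N9 drops to a single bond, and the triple bond C2-N5 becomes a double bond. And what is new in the product? You now have a five-membered ring of C2, N5, N3, N9 and C7, with no formal charges as drawn. C7 bears four different neighbours: its hydrogen, the acetyl group, N9 and C2. The product is drawn with one configuration at that centre. C2 keeps the propyl group.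

Gas phase, electronic energies, barriers from the separated molecules; the geometries come from B3LYP-D3(BJ)/def2-SVP. At B3LYP-D3(BJ)/def2-SVP this step's barrier is 21.5 kcal/mol, at ωB97M-V/def2-TZVP 25.6 kcal/mol: a move by +4.1 kcal/mol. Of its class 47 steps are computed alike: for them that move has a median of +3.5 kcal/mol, and eight of ten lie between +2.8 kcal/mol and +7.6 kcal/mol: this step lies inside that span. What to allow for on a next step of this class computed alike: 4.1 kcal/mol around the barrier at B3LYP-D3(BJ)/def2-SVP with the class's median added, as in eight of ten or more of these steps. On this step itself 21.5 kcal/mol with the median added gives 25.0 kcal/mol, 0.6 kcal/mol from the 25.6 kcal/mol at ωB97M-V/def2-TZVP: within that allowance; taken as it is, the barrier at B3LYP-D3(BJ)/def2-SVP misses that at ωB97M-V/def2-TZVP by 4.1 kcal/mol; this step is itself among the 47 steps counted.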